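I start at the bond that moves: a carbonyl carbon joined to a nitrogen, and that nitrogen carries a hydrogen and a ring carbon. In each the step is a rotation around the carbon-nitrogen bond in an N-aryl amide. I take the three drawings in turn, and I look at what sits on each end of that bond. A neural network potential named OrbMol v2 produced energies and coordinates. I begin with compound P, `CN(C)CCNC(=O)c1nc(NC(=O)c2n[c:5]([NH:2][C:3](=[O:4])[CH2:6]Cl)cn2C)cn1C`. C3 holds O4 and a chloromethyl group through C6. N2 holds H2 and C5, a carbon of a five-membered ring with two nitrogens and a methyl group on one of them. That ring leads through a second amide to another such ring, then through a third amide to a chain ending in a dimethylamino group. At the start C5 of compound P stands on the side of O4, and at the end H2 does. C5-N2 of compound P turns as well on the way, and the group joined through C3-C6 of compound P turns as well. At the transition state C3-N2 of compound P comes to 1.44 Å; it is 1.35 Å at the start and 1.38 Å at the end.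

Then I turn to compound Q, `CCc1cc2c(o1)c(OC)nc[c:11]2[C:8]([NH:9][c:12]1c(F)cccc1F)=[O:10]`. C8 holds O10 and C11, a carbon of a six-membered ring with one nitrogen and a methoxy group. A furan ring bearing an ethyl group is fused to that ring. N9 holds H9 and C12 of a phenyl ring, with fluorine on both carbons beside C12. The side of O10 of compound Q is held by C12 at the start and by H9 at the end. C11-C8 of compound Q turns as well on the way, and a turn about N9-C12 of compound Q comes with the motion. C8-N9 of compound Q moves from 1.38 Å through 1.46 Å at the transition state to 1.38 Å.

Compound R comes last, `COc1cc2c(cc1OC1CCCC1)C[C@H]([C:17]([NH:13][c:15]1ccccc1Cl)=[O:14])[N:16]=C2c1ccccc1`. C17 holds O14 and a carbon of a six-membered ring, and that ring carbon is bonded to N16. N16 is double-bonded to a carbon bearing a phenyl group. The fused benzene ring carries a methoxy group and a cyclopentyloxy group. N13 holds H13 and C15 of a phenyl ring, with chlorine on a carbon beside C15. The side of O14 of compound R is held by C15 at the start and by H13 at the end. The group joined through N13-C15 of compound R turns as well. C17-N13 of compound R reads 1.43 Å in the transition state, against 1.36 Å at the start and 1.37 Å at the end. At the start the distance H13···N16 of compound R is 2.2 Å, at the saddle point 3.1 Å, at the end 4.0 Å.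

How do the three barriers rank? Gas-phase electronic energy is meant, measured from the starting minimum. I find a climb of 10.4 kcal/mol to the saddle point for compound Q and a climb of 15.5 kcal/mol to the saddle point for compound R, and my list ends with a 23.2 kcal/mol barrier for compound P. Each barrier comes from one starting conformer only. The second minimum of compound Q sits 1.4 kcal/mol above the first. The end of compound R lies 7.6 kcal/mol above the start. The potential was built to copy ωB97M-V with def2-TZVPD. Counted from the start, the final form of compound P is 7.4 kcal/mol higher. A single way over the top was computed for each molecule, and others may exist. Now I line up the three climbs. Ranked by rising barrier: compound Q, compound R, compound P. One note goes with that list. These are different molecules, so a gap in barrier need not come from the axis alone.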